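The forecaster could see the structures and the bonds that change, and it could see no number of the calculation. The reaction as drawn is `COC(=O)C[N+:8](=[CH2:9])[O-:2].C1CC1[CH:7]=[CH2:4]>>COC(=O)C[N:8]1[CH2:9][C@H:7](C2CC2)[CH2:4][O:2]1`.

As drawn, from left to right, this step is a 1,3-dipolar cycloaddition of a nitrone to an alkene.

Partner A is `[CH2:9]=[N+:8]([O-:2])CC(=O)OC`, which bears O2, N8 and C9, and partner B is `[CH2:4]=[CH:7]C1CC1`, which bears C4 and C7. The cyclopropyl ring stands on C7, and C4 is the terminal carbon of the alkene. The ester group sits on the carbon attached to N8. The new bonds C9-C7 and O2-C4 close a five-membered ring made of O2, N8, C9, C7 and C4.

How high should the barrier be? The forecaster reasoned that the unsubstituted C9 would keep the dipole small and reactive. It expected the cyclopropyl group to add cost at the forming carbon-carbon bond, so that the barrier would stand somewhat above the case of bare ethylene. It reasoned that counting from a weakly bound complex would add a little more.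

How long should the forming bonds be at the saddle point? The forecaster expected the cyclopropyl group to hinder the approach of C9 to C7. It judged C4 to be the more nucleophilic end of the alkene. It concluded that O2-C4 would be the shorter bond and that C9-C7 would be the longer one.

Where on the path should the saddle point lie? The forecaster reasoned that a strongly exothermic step would pull it toward the reactant side. It judged the two forming lengths to weigh against that pull, and it concluded that the transition state would be central.

Now the calculation, and the height of the climb. Unless the sentence names something else, read every energy as electronic energy at ωB97M-V/def2-TZVP on geometries from B3LYP-D3(BJ)/def2-SVP in the gas phase and every barrier as measured from the complex of the two partners. The path runs in one stage. Along this path, with the saddle point and the minima on both sides kept as optimised at B3LYP-D3(BJ)/def2-SVP, the barrier in electronic energy above the complex of the two partners in the gas phase comes to 16.7 kcal/mol at B3LYP-D3(BJ)/def2-SVP, 18.3 kcal/mol at B3LYP-D3(BJ)/def2-TZVP, 16.1 kcal/mol at PBE0-D3(BJ)/def2-TZVP, 19.5 kcal/mol at ωB97X-D/6-311+G(d,p) and 19.1 kcal/mol at ωB97M-V/def2-TZVP. The blind forecast of 16.5 kcal/mol for the barrier in electronic energy above the complex of the two partners at ωB97M-V/def2-TZVP//B3LYP-D3(BJ)/def2-SVP in the gas phase was 2.6 kcal/mol too low.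

What does it cost to distort the partners into their form at the saddle point? The electronic distortion energy of partner A at B3LYP-D3(BJ)/def2-SVP in the gas phase, 15.9 kcal/mol, is larger than that of partner B, 8.4 kcal/mol. Opposite these costs stands an electronic interaction energy of -16.6 kcal/mol between the two distorted partners at the transition state at B3LYP-D3(BJ)/def2-SVP in the gas phase. The step as a whole comes to a -29.2 kcal/mol reaction energy at ωB97M-V/def2-TZVP//B3LYP-D3(BJ)/def2-SVP in the gas phase, in electronic energy, between the minima at the two ends of the path.

Which pair of frontier orbitals stands closer? The gap from the HOMO of partner A to the LUMO of partner B at B3LYP-D3(BJ)/def2-SVP, 6.7 eV, is larger than the gap from the HOMO of partner B to the LUMO of partner A at B3LYP-D3(BJ)/def2-SVP, 5.7 eV.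

What are the lengths of the new bonds at the saddle point? The optimised structure has C9-C7 at 2.17 Å at the transition state. The forecast of 2.28 Å for C9-C7 was 0.11 Å too long, which counts as a hit. The other new bond stands at O2-C4 at 2.12 Å. The forecast of 2.12 Å for O2-C4 was exactly right, which counts as a hit. For scale, the path ends with C9-C7 at 1.55 Å at the product end of the path and O2-C4 at 1.43 Å.

The last question is the look of the transition state. By bond order is meant the Wiberg bond order in the IAO basis, by charge the IAO charge, at B3LYP-D3(BJ)/def2-SVP. Partner A has taken up 0.03 e of charge at the transition state, and partner B has given up 0.03 e of charge at the transition state. Among the older bonds, the saddle point has a C9-N8 bond order of 1.35 at the transition state, a C7-C4 bond order of 1.51 and an N8-O2 bond order of 1.21. The bond order of C9-C7 at the transition state, 0.40, and that of O2-C4, 0.36, are about the same. C9-C7 stands at 41% of its change in bond order at the transition state, and O2-C4 stands at 37% of its change in bond order. The two forming bonds have made 39% of their change in bond order on average. The blind forecast that the transition state would be central does not hold: the saddle point is early.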